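`CC[C:6]#[N+:7][O-:9].COC(=O)[C:3](CO)=[CH2:8]`

Two bonds have to be made, C6-C3 and O9-C8, and none has to be broken outright: in the same step C3-C8 drops to a single bond, and C6-N7 goes from the triple bond of the drawing to a double bond. The atoms involved belong to two molecules. The first is propanenitrile oxide, `CC[C:6]#[N+:7][O-:9]`, a chain of three atoms, C6, N7 and O9, with a formal positive charge on N7 and a formal negative charge on O9. Besides N7, the only neighbour of C6 is the carbon of an ethyl group. The second molecule is `COC(=O)[C:3](CO)=[CH2:8]`, the methyl ester of an acrylic acid with a hydroxymethyl group on the carbon that bears the ester. That carbon is C3, which carries both of these groups. Its partner in the double bond, C8, is a methylene end with two hydrogens and no substituent.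

The product, `CC[C:6]1=[N:7][O:9][CH2:8][C@:3]1(CO)C(=O)OC`, is an isoxazoline. Its ring holds five atoms, in the order C6, N7, O9, C8, C3, and the last of these is joined back to C6. The formal charges of the first molecule are gone from the drawing, and N7 and O9 are neutral ring atoms. The ethyl group stays on C6, which is the ring carbon next to N7. C8 is a ring methylene between O9 and C3. C3 keeps the hydroxymethyl group and the methyl ester group, and no bond inside either group changes as drawn. It ends up as a ring carbon with four carbon neighbours: C6, C8, the hydroxymethyl carbon and the ester carbon. The product is drawn with a defined configuration at this atom.

This reaction's class has a card, which rests on 48 reactions of our own computing; each is, as drawn, a 1,3-dipolar cycloaddition of a nitrile oxide to an alkene, and has a path that joins its two ends; all of them are computed here along the path that bonds the substituted carbon of the alkene to the carbon end of the dipole, pair a nitrile oxide with a 1,1-disubstituted alkene, and vary in the group on the nitrile oxide's carbon and in the group on the acrylate carbon that bears the ester; this reaction, of which the same holds, is not among them. The level is ωB97M-V/def2-TZVP//B3LYP-D3(BJ)/def2-SVP in the gas phase, the energies are electronic, and a barrier counts from the separated molecules. The card's median barrier, 11.9 kcal/mol, serves as the estimate for this reaction; eight of ten of the card's barriers lie between 9.2 kcal/mol and 14.7 kcal/mol. How far such an estimate carries, the members show: left out in turn and given the median of the others, they are missed by 1.8 kcal/mol on the mean; for 58% of them the estimate lies within two kcal/mol. Computed for this reaction itself, the barrier is 9.0 kcal/mol. That lies under the lower end of the span of the card's middle eight tenths. The estimate missed by 2.9 kcal/mol, too high; that is larger than the card's mean error of 1.8 kcal/mol. At the saddle point, for C6-C3 eight of ten of the card's reactions have 2.20 Å to 2.29 Å; their median, the estimate, is 2.24 Å, and the calculation gives 2.27 Å, 0.03 Å from it; for O9-C8 eight of ten of the card's reactions have 2.11 Å to 2.25 Å; their median, the estimate, is 2.20 Å, and the calculation gives 2.11 Å, 0.09 Å from it. Of the two forming bonds, estimate and calculation have the same one as the longer: C6-C3. The saddle point is early, judged by how far the bond changes have come.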